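Let us put `C[CH2:6][CH2:8][O:3][CH:2]=[O:1]` on the board and read what sits where. C6 carries a methyl group, the hydrogen H6 and the methylene carbon C8. C8 carries two hydrogens and is bonded to the ester oxygen O3. O3 is bonded to the formyl carbon C2, which bears one hydrogen and the carbonyl oxygen O1. The products are propene, `C=CC`, and formic acid, `O=CO`.

Now the bookkeeping. H6-O1 forms. H6-C6 breaks, and C8-O3 breaks as well. C6-C8 rises to a double bond. O3-C2 rises to a double bond, while C2-O1 drops to a single bond. If we trace the atoms O1, C2, O3, C8, C6 and H6 round, the reacting atoms form a ring of six atoms at the transition state.

What would one expect with nothing but this drawing? The forecaster pictured a cyclic elimination with a single transition state and no intermediate, so it expected the path to run in one stage. The forecaster judged the carbonyl oxygen of a formate to be a weak base, so the hydrogen transfer should get no special help. In the forecaster's view the methyl group on C6 would support the developing double bond only weakly. The forecaster reasoned that eliminations of this kind need high temperatures, and that the barrier should be set accordingly. The forecaster thought C8-O3 to be the weaker and more polarizable link, and it reasoned that the stretching of this bond would make H6 acidic enough to move. It therefore expected C8-O3 to change before H6-C6. The forecaster argued that oxygen departure would be advanced while the hydrogen would be only partly transferred, so the transition state should be central.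

Now we walk the path, and we need two conventions. For the energies: unless something else is named, an energy here is an electronic energy at B3LYP-D3(BJ)/def2-SVP in the gas phase, and a barrier is counted from the minimum at the reactant end of the path. For the bonds: the bond orders are of Wiberg's kind, in the IAO basis.

We begin near the reactant end and look at the three bonds that are made or cut, with an eye on where H6 stands between C6 and O1. There, 3% into the stretch of the path in which the bonds change, the electronic energy at B3LYP-D3(BJ)/def2-SVP in the gas phase stands at 18.6 kcal/mol above the minimum at the reactant end of the path; H6-O1 is 1.86 Å long (bond order 0.04), H6-C6 is 1.09 Å long (0.89), C8-O3 is 1.60 Å long (0.85).

Where along this stretch does the top come? The calculation answers that the transition state comes at 61% of the stretch of the path in which the bonds change. The climb to it comes out as a 49.8 kcal/mol barrier in electronic energy above the minimum at the reactant end of the path at B3LYP-D3(BJ)/def2-SVP in the gas phase. On the same geometries the second method gives a 53.7 kcal/mol barrier in electronic energy above the minimum at the reactant end of the path at ωB97M-V/def2-TZVP//B3LYP-D3(BJ)/def2-SVP in the gas phase. On the height, then, the blind forecast of 45.0 kcal/mol for the barrier in electronic energy above the minimum at the reactant end of the path at B3LYP-D3(BJ)/def2-SVP in the gas phase was 4.8 kcal/mol too low.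

Next we go to the product end and ask where H6 and O3 have ended up. In the calculation, 98% into the stretch of the path in which the bonds change, the electronic energy at B3LYP-D3(BJ)/def2-SVP in the gas phase stands at 30.3 kcal/mol above the minimum at the reactant end of the path; H6-O1 is 0.99 Å long (bond order 0.75), H6-C6 is 1.80 Å long (0.07), C8-O3 is 2.24 Å long (0.06).

What of the sequence of the two breaking bonds? We can place the markers side by side: C8-O3 is half changed at 56% of the stretch of the path in which the bonds change, and H6-C6 is half changed at 60% of that stretch. Concerning that sequence, the blind forecast that C8-O3 would change before H6-C6 along the path stays open: the calculation does not settle it.

Two questions remain on the board. The forecast that the path would run in one stage holds: along the path the bonds change in one stage. As to where the saddle point lies, the forecast that the transition state would be central holds: judged by how far the bond changes have come, the transition state is central.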